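`[H]/[N:5]=[CH:1]/[C:4](=C)[CH:8](N)[OH:9]`

At C8 sit an amino group, a hydroxyl group and one hydrogen; its neighbour C4 carries a methylene end and the imine carbon C1, whose nitrogen N5 bears one hydrogen: `[H]/[N:5]=[CH:1]/[C:4](=C)[CH:8](N)[OH:9]>>N[CH:8]=[O:9].C=[C:4]=[CH:1][NH2:5]`.

The steps classed with this one are steps that start from one molecule, taken from a public data set and computed anew; they share one pattern of bonds with it: a hydrogen-nitrogen bond forms, a carbon-carbon bond breaks, a hydrogen-oxygen bond breaks, a carbon-carbon single bond becomes a double bond, a carbon-oxygen single bond becomes a double bond and a carbon-nitrogen double bond becomes a single bond. The class takes in which changing bonds share an atom and leaves out all else in a structure; in size the members go up to 10 non-hydrogen atoms.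

What is the reactant? It is one open chain, with no ring as drawn and no formal charge. C8 holds oxygen and nitrogen on one carbon, a hemiaminal centre. N5 and C1 make up an imine, and C4 has a double bond to its methylene end and a single bond to C1.

Which bonds change? O9-H9 breaks and N5-H9 forms, handing the hydroxyl hydrogen to the imine nitrogen. C8-C4 breaks, which cuts the chain. C8-O9 rises to a double bond, C1-C4 rises to a double bond, and N5-C1 drops to a single bond. At the saddle point the reacting atoms form a ring of six atoms.

What comes out? Two molecules do: formamide, `N[CH:8]=[O:9]`, in which C8 now bears a double bond to O9; and an allene, `C=[C:4]=[CH:1][NH2:5]`, in which C4 bears two double bonds, and C1 bears an amino group made of N5 and the former H9 with the hydrogen N5 already had.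

Both barriers are electronic energies in the gas phase, counted from the minimum at the reactant end of the path, on geometries from B3LYP-D3(BJ)/def2-SVP. 32.1 kcal/mol at B3LYP-D3(BJ)/def2-SVP, 39.2 kcal/mol at ωB97M-V/def2-TZVP: this step's barrier moves by +7.1 kcal/mol between the two. Eight of ten of the 31 steps of its class computed alike show a move between +3.4 kcal/mol and +7.3 kcal/mol, with a median of +5.1 kcal/mol: this step lies inside that span. What carries over to a next step computed alike is the barrier at B3LYP-D3(BJ)/def2-SVP plus the class's median, with an allowance of 2.2 kcal/mol, as an estimate of the barrier at ωB97M-V/def2-TZVP: of the steps counted, eight of ten or more bear that out. If nothing is added, this step's barrier at B3LYP-D3(BJ)/def2-SVP is 7.1 kcal/mol off the one at ωB97M-V/def2-TZVP; the class's median added gives a sum of 37.2 kcal/mol, 2.0 kcal/mol away: within the allowance. The 31 steps counted include this step.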